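`C[C:6](C(=[OH+])[C:1](C)=[CH2:2])=[CH2:5]`

Bonds to track by label: C5-C2, C5-C6 and C1-C2, all in this one reaction: `C[C:6](C(=[OH+])[C:1](C)=[CH2:2])=[CH2:5]>>C[C+:6]1C(O)=[C:1](C)[CH2:2][CH2:5]1`. The step drawn here, read from left to right, is a Nazarov cyclisation. Note to self on the reactant: it is a ketone protonated on oxygen, and the formal positive charge is on that oxygen. The carbonyl carbon has no label of its own, so I'll just call it the carbonyl carbon. It holds two arms. One arm starts at C1, which bears a methyl group and is double-bonded to the methylene end C2. The other starts at C6, which bears a methyl group and is double-bonded to the methylene end C5. The two arms are identical as drawn; only the labels tell them apart. C2 and C5 are the two terminal carbons, and in the reactant they have no bond to each other. The chain between them runs C5, C6, the carbonyl carbon, C1, C2, so joining the ends closes a ring of five atoms. C5-C2 is the new bond. C5-C6 drops to a single bond. C1-C2 drops to a single bond. Nothing on this list breaks: C5-C6 and C1-C2 both stay as links of the ring. No hydrogen moves in this step, and the oxygen keeps its proton. In the product, C2 and C5 are adjacent ring methylenes, C6 carries the formal positive charge next to its methyl group, and C1, still with its methyl group, is double-bonded to the former carbonyl carbon, which now bears a neutral hydroxyl group. Gas phase, electronic energies, barriers from the reactant at its lowest located minimum; the geometries come from B3LYP-D3(BJ)/def2-SVP. 11.6 kcal/mol at B3LYP-D3(BJ)/def2-SVP, 12.4 kcal/mol at ωB97M-V/def2-TZVP: this step's barrier moves by +0.8 kcal/mol between the two. For that change the class's median is -1.2 kcal/mol over 130 steps computed alike; eight of ten lie between -3.5 kcal/mol and +0.6 kcal/mol; this step lies over the upper end of that span. In eight of ten or more of these steps the class's median, added to the barrier at B3LYP-D3(BJ)/def2-SVP, gave the barrier at ωB97M-V/def2-TZVP to within 2.3 kcal/mol: on a next step of the class computed alike allow for that much. For this step the sum is 10.4 kcal/mol and the barrier at ωB97M-V/def2-TZVP 12.4 kcal/mol: 2.0 kcal/mol apart, within the allowance; the allowance is the longer of the span's two sides, so a step beyond the span's nearer end can still lie within the allowance; taken as it is, the barrier at B3LYP-D3(BJ)/def2-SVP misses that at ωB97M-V/def2-TZVP by 0.8 kcal/mol; this step is itself among the 130 steps counted.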